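`C[CH:3]([O:1][C:7](=O)O)[NH2:5]`

Which bonds at C3, C7, N5 and O1 have to be made and broken can be read from the drawn reaction `C[CH:3]([O:1][C:7](=O)O)[NH2:5]>>C[CH:3]=[O:1].O=[C:7](O)[NH2:5]`. What changes in this step is this: a carbon-nitrogen bond forms, a carbon-nitrogen bond breaks, a carbon-oxygen bond breaks and a carbon-oxygen single bond becomes a double bond; the class of this step holds steps that start from one molecule, taken from two public data sets and computed anew, that share one pattern of such changes with it. In the steps of one class the same bonds change and the same ones share an atom; the members have at most 10 non-hydrogen atoms. The reactant `C[CH:3]([NH2:5])[O:1][C:7](=O)O` is one open-chain molecule, a monoester of carbonic acid, and no atom in it carries a formal charge. C3 bears a methyl group, one hydrogen, the amino nitrogen N5 and the oxygen O1, and thus holds nitrogen and oxygen on the same carbon. O1 links C3 to C7. Besides O1, C7 bears a doubly bonded oxygen and a hydroxyl group. N5 has two hydrogens and C3 as its only heavy neighbour. The labelled atoms lie along the chain N5, C3, O1, C7, which places N5 and C7 at its two ends, three bonds apart. C7-N5 forms, C7-O1 breaks, C3-N5 breaks and C3-O1 rises to a double bond. At the saddle point the reacting atoms C3, O1, C7 and N5 make a ring of four atoms. Two molecules result: ethanal `C[CH:3]=[O:1]`, in which C3 now bears a doubly bonded O1, and carbamic acid `[NH2:5][C:7](=O)O`, in which C7 now bears N5. The geometries come from B3LYP-D3(BJ)/def2-SVP; the barriers, electronic energies in the gas phase, count from the minimum at the reactant end of the path. +1.1 kcal/mol: by so much this step's barrier moves from B3LYP-D3(BJ)/def2-SVP, 44.6 kcal/mol, to ωB97M-V/def2-TZVP, 45.7 kcal/mol. The class's own record, 128 steps computed alike: a median move of +1.0 kcal/mol, eight of ten from -1.4 kcal/mol to +4.9 kcal/mol: this step lies inside that span. The class moves by +1.0 kcal/mol in the median, by less than its allowance; on a single step the median may help or not; for a next step computed alike expect the barrier at ωB97M-V/def2-TZVP within 3.9 kcal/mol of its barrier at B3LYP-D3(BJ)/def2-SVP plus the class's median: the sum lay that near in eight of ten or more of the steps counted. With nothing added this step's barrier at B3LYP-D3(BJ)/def2-SVP lies 1.1 kcal/mol from the one at ωB97M-V/def2-TZVP; the class's median brings it to 45.6 kcal/mol, which is 0.1 kcal/mol off: within the allowance. The 128 steps counted include this step.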